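`C/[CH:2]=[CH:4]\CO.Fc1cc(F)cc([C:6](=[O:5])[O:9][OH:10])c1>>C[C@H:2]1[C@@H:4](CO)[O:10]1.Fc1cc(F)cc([C:6]([OH:5])=[O:9])c1`

`C/[CH:2]=[CH:4]\OC(F)(F)F.Fc1cc(F)cc([C:6](=[O:5])[O:9][OH:10])c1>>C[C@@H:2]1[C@H:4](OC(F)(F)F)[O:10]1.Fc1cc(F)cc([C:6]([OH:5])=[O:9])c1`

Read from left to right, both reactions drawn here are of one class: each is an epoxidation of an alkene by a peracid (the Prilezhaev reaction).

One change separates the two structures: the group on C4. In the hydroxymethyl member, C4 carries a methylene with a hydroxyl on it. In the trifluoromethoxy member, C4 carries an oxygen that is bonded on to a carbon with three fluorines. Either way the group sits directly on C4, an atom that gains a bond to O10.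

The rest is common to both members. The alkene double bond runs between C2 and C4, and C2 carries a methyl group. The oxidant is a difluoroperoxybenzoic acid: a benzene ring with two fluorines, bonded to C6. C6 has a double bond to O5 and a single bond to O9, O9 is bonded to O10, and O10 carries H10.

Bond changes, for both members: O10 ends up bonded to both alkene carbons, so C2-O10 and C4-O10 form and C2-C4 drops to a single bond. The peroxide bond O10-O9 breaks. O10-H10 breaks and H10-O5 forms, leaving the former H10 on O5. On the acid side, O9-C6 rises to a double bond and C6-O5 drops to a single bond.

One product of each member is an epoxide, a three-membered ring with one oxygen. That oxygen is O10, and the ring carbons are C2 with its methyl and C4 with the varied group. The other product, shared by both members, is the difluorobenzoic acid.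

At 1.0 kcal/mol or less a gap counts as too close to call; the kind of energy and the medium stay the same throughout: electronic energy, in the gas phase; both members' barriers are counted from the separated molecules; one set of geometries, from B3LYP-D3(BJ)/def2-SVP, serves both levels.

At M06-2X/def2-TZVP, the hydroxymethyl member has a barrier of 19.3 kcal/mol and the trifluoromethoxy member one of 26.2 kcal/mol: the two lie 6.9 kcal/mol apart, and the hydroxymethyl member has the lower barrier.

For the hydroxymethyl member the barrier at ωB97M-V/def2-TZVP is 15.4 kcal/mol, for the trifluoromethoxy member it is 21.7 kcal/mol; between the two lies a gap of 6.3 kcal/mol, the hydroxymethyl member being the lower.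

Between M06-2X/def2-TZVP and ωB97M-V/def2-TZVP the two barriers move by -3.9 kcal/mol (the hydroxymethyl member) and -4.5 kcal/mol (the trifluoromethoxy member): the gap (the trifluoromethoxy member's barrier less the hydroxymethyl member's) goes from +6.9 kcal/mol to +6.3 kcal/mol and so moves by 0.6 kcal/mol.

Among 570 counted pairs that 412 reactions of the class form, the same change of level moves a barrier by 4.1 kcal/mol in the median and a pair's gap by 0.2 kcal/mol, sizes without sign; eight of ten gaps move by 0.5 kcal/mol or less; the order that is called at M06-2X/def2-TZVP, in 443 pairs, stands at ωB97M-V/def2-TZVP in 422, is turned round in none and is too close to call in 21; this pair is one of those counted.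

When a further pair of the class is taken up, the gap at M06-2X/def2-TZVP carries over to ωB97M-V/def2-TZVP as it is, within 0.5 kcal/mol in eight cases of ten; against a gap's 0.2 kcal/mol, a barrier's own median move is 4.1 kcal/mol: twice as much or more; none of these numbers says how accurate either level is.

Worked on this pair: a move of 0.6 kcal/mol, beyond the 0.5 kcal/mol that eight of ten keep; the hydroxymethyl member has the lower barrier at M06-2X/def2-TZVP and at ωB97M-V/def2-TZVP alike: the order holds.

How often such an estimate holds was counted on some computed cases of the class; for further cases it may hold less often.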